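`C[S@@:5]([CH2:7][CH3:4])=[N:1]S(=O)(=O)c1ccccc1Cl`

Study notes, starting with what sits where in the drawing: S5 carries a methyl group and an ethyl group and is drawn double to N1, and N1 bears an aryl sulfonyl group whose benzene ring has a chlorine on the carbon next to the one holding the sulfonyl sulfur. In the ethyl group, C7 is the methylene carbon bonded to S5, and C4 is the methyl end, which holds H4. The step as drawn: `C[S@@:5]([CH2:7][CH3:4])=[N:1]S(=O)(=O)c1ccccc1Cl>>[CH2:4]=[CH2:7].C[S:5][NH:1]S(=O)(=O)c1ccccc1Cl`. As drawn, from left to right, this step is a syn elimination of a sulfilimine over five centres, the nitrogen taking the beta hydrogen, giving an alkene and a sulfenamide.

One drawn bond forms and two break: H4-N1 forms, while H4-C4 and C7-S5 break. H4 passes from C4 to N1. C4-C7 rises to a double bond. Besides each other, C4 and C7 bear hydrogens and no further substituent, and S5 is the one other heavy atom on C7. The alkene product is plain ethene, made up of C4 and C7. S5 is drawn with a defined configuration in the reactant, and that stereo mark is absent from the sulfenamide. The sulfur-nitrogen link is drawn double in the reactant and single in the sulfenamide, where S5 has two partners, the methyl group and N1, and N1 has three, S5, the former H4 and the sulfonyl sulfur.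

All barriers rest on electronic energies from B3LYP-D3(BJ)/def2-SVP; barriers are heights above the reactant at its lowest located minimum; a solvent model enters by single points alone, on the geometries optimised in the gas phase. In the gas phase this step's barrier is 25.0 kcal/mol; in a conductor-like polarizable continuum model of toluene it is 27.0 kcal/mol; that makes a shift of +2.0 kcal/mol. With 75 steps of this class counted, eight of ten shifts lie from +0.7 kcal/mol to +2.5 kcal/mol, around a median of +1.7 kcal/mol; this step belongs to those counted and lies within that span. If a further step of this class is in question, the class's rule gives that step's barrier in the conductor-like model of toluene as the one in the gas phase plus 1.7 kcal/mol, the margin being 1.0 kcal/mol, the farthest that the span runs from its median; the margin tells how well the one medium's barrier can stand in for the other's, nothing on the continuum model's accuracy; more than half of the median shift is margin here (1.0 kcal/mol of 1.7 kcal/mol): the direction carries to a further step, the size much less so. With this step's own numbers the rule reads 25.0 kcal/mol plus 1.7 kcal/mol, or 26.7 kcal/mol, beside 27.0 kcal/mol computed in the conductor-like model of toluene; the gap, 0.3 kcal/mol, lies inside the margin; the barrier in the gas phase, left as it is, lies 2.0 kcal/mol from the value computed in the conductor-like model of toluene. With the geometries unchanged, a better level, ωB97M-V/def2-TZVP, gives this step a gas-phase barrier of 35.6 kcal/mol.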